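`[CH:3]#[N+:4][CH2-:2].Fc1c(F)c(F)c([C:1]#[CH:6])c(F)c1F>>Fc1c(F)c(F)c([C:1]2=[CH:6][CH2:2][N:4]=[CH:3]2)c(F)c1F`

`[CH:3]#[N+:4][CH2-:2].Clc1cccc([C:1]#[CH:6])c1>>Clc1cccc([C:1]2=[CH:6][CH2:2][N:4]=[CH:3]2)c1`

Each of the two reactions drawn here, read from left to right, is a 1,3-dipolar cycloaddition of a nitrile ylide to an alkyne.

Both reactions start from the same nitrile ylide: C3 carries one hydrogen and is triply bonded to N4, which bears a formal positive charge, and N4 is singly bonded to the methylene carbon C2, which bears a formal negative charge. Both also use a terminal alkyne as partner, in which C6 carries a hydrogen and C1 carries an aryl ring. In the pentafluorophenyl member and in the 3-chlorophenyl member alike, two new bonds form: C3-C1 joins one end of the ylide to the substituted alkyne carbon, and C2-C6 joins the other end to the terminal alkyne carbon. No bond breaks in either. C1-C6, a triple bond in the alkyne, is a double bond in the product, and C3-N4 likewise goes from triple to double. The three ylide atoms and the two alkyne carbons make up a five-membered ring, running C1, C6, C2, N4, C3, which holds one carbon-carbon double bond and one carbon-nitrogen double bond and carries no formal charge. The one change between the members is the aryl group on C1, an atom that takes part in a new bond. In the pentafluorophenyl member, fluorine occupies all five free positions of that aryl ring. In the 3-chlorophenyl member, a single chlorine stands meta to the ring carbon attached to C1, and the other four free positions hold hydrogen. Each product keeps its aryl group on C1 of the new ring.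

The two barriers have the same kind of zero: the separated molecules; the geometries come from the gas phase for both media; all barriers here are electronic energies from one level, B3LYP-D3(BJ)/def2-SVP; two barriers that lie 1.0 kcal/mol or less apart count as too close to call. In the gas phase, the pentafluorophenyl member has a barrier of 4.2 kcal/mol and the 3-chlorophenyl member one of 6.5 kcal/mol, a gap of 2.3 kcal/mol with the pentafluorophenyl member as the lower. In a conductor-like polarizable continuum model of acetonitrile one finds a barrier of 5.9 kcal/mol for the pentafluorophenyl member and of 8.1 kcal/mol for the 3-chlorophenyl member: the pentafluorophenyl member has the lower barrier, by 2.2 kcal/mol. The change from the gas phase to the conductor-like model of acetonitrile moves the pentafluorophenyl member's barrier by +1.7 kcal/mol and the 3-chlorophenyl member's by +1.6 kcal/mol; the gap between the two, counted as the 3-chlorophenyl member's barrier less the pentafluorophenyl member's, changes from +2.3 kcal/mol to +2.2 kcal/mol, by 0.1 kcal/mol. Over 164 counted pairs, made of 191 reactions of this class, the same change of medium moves a barrier by 1.8 kcal/mol in the median and a pair's gap by 0.5 kcal/mol, sizes without sign; eight of ten gaps move by 0.9 kcal/mol or less; 113 of the pairs have a gap that is called in the gas phase: in the conductor-like model of acetonitrile the order is kept in 104 of these, turned round in none and too close to call in 9; this pair is one of those counted. Turning to a further pair of the class, take the gap in the gas phase as the estimate of the gap in the conductor-like model of acetonitrile, usually to within 0.9 kcal/mol; a single barrier is another matter: its median move, 1.8 kcal/mol, is at least twice the gap's, 0.5 kcal/mol; these numbers are on the change of medium alone, not on how true the continuum model is. With 0.1 kcal/mol, the move of this pair's gap lies within the allowance of 0.9 kcal/mol; the pentafluorophenyl member has the lower barrier in the gas phase and in the conductor-like model of acetonitrile alike: the order holds.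

How often such an estimate holds was counted on some computed cases of the class; for further cases it may hold less often.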